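Reactant end of the path, no bond changed yet. The reaction as drawn: `COC(=O)[C:3]1=[C:6](C(F)(F)F)[CH2:2][N:4]=[N:1][CH2:8]1>>COC(=O)[C:3]([C:6](C(F)(F)F)=[CH2:2])=[CH2:8].[N:4]#[N:1]`. As drawn, from left to right, this step is a retro-Diels-Alder loss of dinitrogen from a 3,6-dihydropyridazine to a diene.

Walking round the ring of the reactant: C3 is double-bonded to C6, C6 goes on to the methylene carbon C2, C2 to N4, N4 is double-bonded to N1, N1 goes on to the second methylene carbon C8, and C8 closes back onto C3. That makes a six-membered ring of four carbons and two nitrogens.

Substituents next. C3 carries the methyl ester group, joined through its carbonyl carbon. C6 carries the trifluoromethyl group. So the two groups sit on the two carbons of the ring's carbon-carbon double bond, directly next to each other, and neither sits on a carbon bonded to nitrogen. C2 and C8 bear two hydrogens each. Each methylene carbon has a substituted ring carbon beside it: C2 stands next to C6 with the trifluoromethyl group, C8 next to C3 with the ester group. Each nitrogen has one carbon neighbour plus the other nitrogen, and bears no hydrogen and no substituent.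

Now the changes. Two bonds break: C2-N4 and C8-N1. These are the two carbon-nitrogen single bonds of the ring, and losing both opens the ring and releases N1 and N4 as dinitrogen. N1-N4 rises to a triple bond. C2-C6 rises to a double bond, and C3-C8 rises to a double bond. C6-C3 drops to a single bond. No pair of atoms that was apart in the reactant ends up bonded: each of the four changes in bond order falls on a bond already there.

The carbon fragment leaves as the diene `[CH2:8]=[C:3]([C:6](=[CH2:2])C(F)(F)F)C(=O)OC`. C2 and C8 are its two methylene ends, and C6 and C3 are its two inner carbons, joined by the single bond C6-C3. The trifluoromethyl group stays on C6 and the ester group on C3, so both groups stand on the inner carbons and the ends carry hydrogens alone. The other product is dinitrogen, `[N:4]#[N:1]`, made of N1 and N4 and nothing else.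

How far a bond has come means the share that it has made of its change in Wiberg bond order between the path's two ends; energies are electronic, at B3LYP-D3(BJ)/def2-SVP, in the gas phase, counted from the minimum at the reactant end of the path. The step has a barrier of 9.0 kcal/mol and a reaction energy of -31.9 kcal/mol. The saddle point has C2-N4 at 1.91 Å (bond order 0.52) and C8-N1 at 1.76 Å (bond order 0.62). The 274 steps of its class, computed alike, have a median of 38% for how far the two breaking bonds have come at the saddle point, and eight of ten lie between 35% and 41%; here it is 39% on the mean: this step lies inside that span. Of these steps the half with a reaction energy of -31.5 kcal/mol or under has its saddle points at a median of 38%, the other half at 39%: within a point of each other: in this class the two halves do not part; this step is of the more downhill half. From class to class: of the 87 classes computed alike, the third whose median reaction energies are the most downhill (-107.9 kcal/mol to -31.5 kcal/mol) has its classes' saddle points at a median of 27%, the middle third 39%, the third at the uphill end (-9.5 kcal/mol to +39.7 kcal/mol) 51%; this step's class, at -31.5 kcal/mol, is of the first third; for related steps textbooks know this direction, the more downhill the earlier the saddle point, as the Hammond postulate. In this step's class the bonds have come within 3 points of the class's median in eight of ten or more of the steps: so much to allow for on a next step of the class. For steps of this kind the more reliable ωB97M-V/def2-TZVP puts the reaction energy about 5 kcal/mol lower than B3LYP-D3(BJ)/def2-SVP does, which would make it about -37 kcal/mol for this step. At ωB97M-V/def2-TZVP the median reaction energy for this step's class would be about -36 kcal/mol in place of -31.5 kcal/mol.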